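`C[C:7]#[N+:3][O-:5].C[C:6](C)=[N:8]CC#N>>C[C:7]1=[N:3][O:5][C:6](C)(C)[N:8]1CC#N`

`C=C[C:7]#[N+:3][O-:5].C[C:6](C)=[N:8]CC#N>>C=C[C:7]1=[N:3][O:5][C:6](C)(C)[N:8]1CC#N`

Each of the two reactions drawn here, read from left to right, is a 1,3-dipolar cycloaddition of a nitrile oxide to an imine.

One change separates the two structures: the group on C7 of the nitrile oxide is a methyl group in the methyl member and a vinyl group in the vinyl member. The rest of the drawing is shared. In the nitrile oxide, C7 is triple-bonded to N3, N3 carries the formal positive charge, and O5, bonded to N3, carries the formal negative charge. The imine partner is the same molecule in both members: C6 bears two methyl groups and is double-bonded to N8, and N8 bears a cyanomethyl group.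

Two bonds form in each member, C7-N8 and O5-C6. No bond breaks as drawn. C7-N3 drops from a triple to a double bond, and N8-C6 drops to a single bond. Note for later: the changed group sits directly on C7, an atom that gains a bond, and its link to C7 is a single bond outside the reacting atoms. Each product is a neutral five-membered ring, made of C7, N3, O5, C6 and N8. C6 keeps both methyl groups, N8 keeps the cyanomethyl group, and C7 keeps its methyl or vinyl group, with the vinyl double bond intact.

A barrier means, for both members, the height above the separated molecules; the numbers compared are barriers at B3LYP-D3(BJ)/def2-SVP in the gas phase; both kinds of energy are computed on one set of geometries, optimised at B3LYP-D3(BJ)/def2-SVP, with the harmonic frequencies from there; no lower barrier is named where the two lie within 1.0 kcal/mol; zero-point-corrected means that the zero-point energy of the harmonic vibrations is added to the electronic energy.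

In electronic energy, the methyl member has a barrier of 7.1 kcal/mol and the vinyl member one of 4.2 kcal/mol: the two lie 2.9 kcal/mol apart, and the vinyl member has the lower barrier.

In the zero-point-corrected energy one finds a barrier of 8.1 kcal/mol for the methyl member and of 5.2 kcal/mol for the vinyl member; between the two lies a gap of 2.9 kcal/mol, the vinyl member being the lower.

The change from electronic energy to the zero-point-corrected energy moves the methyl member's barrier by +1.0 kcal/mol and the vinyl member's by +1.0 kcal/mol: taken as the vinyl member's barrier less the methyl member's, the gap is -2.9 kcal/mol before the change and after, the same to the tenth.

Among 70 counted pairs that 61 reactions of the class form, 1.0 kcal/mol is the median size of a barrier's move and 0.4 kcal/mol that of a gap's; eight of ten gaps move by 0.7 kcal/mol or less; the order that is called in electronic energy, in 59 pairs, stands in the zero-point-corrected energy in 58, is turned round in none and is too close to call in 1; the count takes in this pair too.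

If a further pair of this class is in question, take the gap in electronic energy as the estimate of the gap in the zero-point-corrected energy, usually to within 0.7 kcal/mol; against a gap's 0.4 kcal/mol, a barrier's own median move is 1.0 kcal/mol: twice as much or more; the 0.7 kcal/mol comes from the spread of the gaps' moves and says nothing of the error of the harmonic treatment.

For this pair the gap's move is 0.0 kcal/mol: within the 0.7 kcal/mol that covers eight cases of ten; the order of the two holds, with the vinyl member the lower in electronic energy as in the zero-point-corrected energy.

How often such an estimate holds was counted on some computed cases of the class; for further cases it may hold less often.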